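The bonds to make in `COC(=O)[C:3](C#N)=[N+:6]=[N-:9].CC(=O)[C:7](C)=[CH2:4]>>COC(=O)[C@:3]1(C#N)[N:6]=[N:9][CH2:4][C@:7]1(C)C(C)=O` are C3-C7 and N9-C4. Nothing drawn breaks outright, but C3-N6 and C7-C4 each drop to a single bond. As drawn, from left to right, this step is a 1,3-dipolar cycloaddition of a diazo compound to an alkene. Reading the left side as a synthetic chemist does, C3 carries the ester group and the cyano group and is bonded to N6, which is bonded to N9. In the other molecule, C7 carries a methyl group and an acetyl group and is doubly bonded to the methylene carbon C4. On the right, C3 and C7 are neighbours, C4 is bonded to N9, and a ring of five atoms has closed through C3, N6, N9, C4 and C7.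

Before I use a barrier from a paper, I want to know what it rests on. Here the saddle point and the minima on both sides were optimised at B3LYP-D3(BJ)/def2-SVP, and every other level named below is a single point on those structures. How high is the barrier at each level? What does the reaction energy come to at each of them? How far does each barrier sit from the one at the geometry's own level? The level is B3LYP-D3(BJ)/def2-SVP in the gas phase, the energies are given in electronic energy and a barrier is counted from the separated molecules, unless something else is named.

The geometry's own level comes first, with a 12.2 kcal/mol barrier at B3LYP-D3(BJ)/def2-SVP in the gas phase, in electronic energy, above the separated molecules. The first single point gives a 22.7 kcal/mol barrier at B3LYP/6-31G(d)//B3LYP-D3(BJ)/def2-SVP in the gas phase, in electronic energy, above the separated molecules. The second has a 15.4 kcal/mol barrier at M06-2X/6-31G(d)//B3LYP-D3(BJ)/def2-SVP in the gas phase, in electronic energy, above the separated molecules. The third, which keeps the functional name of the second and changes the basis set, comes to a 21.2 kcal/mol barrier at M06-2X/def2-TZVP//B3LYP-D3(BJ)/def2-SVP in the gas phase, in electronic energy, above the separated molecules. The fourth stands at a 19.5 kcal/mol barrier at ωB97M-V/def2-TZVP//B3LYP-D3(BJ)/def2-SVP in the gas phase, in electronic energy, above the separated molecules. The fifth comes out as a 19.0 kcal/mol barrier at ωB97X-D/6-311+G(d,p)//B3LYP-D3(BJ)/def2-SVP in the gas phase, in electronic energy, above the separated molecules.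

Now the reaction energies, level by level in the same order. The geometry's own level has a -19.4 kcal/mol reaction energy at B3LYP-D3(BJ)/def2-SVP in the gas phase, in electronic energy, between the separate, relaxed molecules of the two sides. The first single point gives a -10.3 kcal/mol reaction energy at B3LYP/6-31G(d)//B3LYP-D3(BJ)/def2-SVP in the gas phase, in electronic energy, between the separate, relaxed molecules of the two sides. The second has a -28.4 kcal/mol reaction energy at M06-2X/6-31G(d)//B3LYP-D3(BJ)/def2-SVP in the gas phase, in electronic energy, between the separate, relaxed molecules of the two sides. The third comes to a -20.4 kcal/mol reaction energy at M06-2X/def2-TZVP//B3LYP-D3(BJ)/def2-SVP in the gas phase, in electronic energy, between the separate, relaxed molecules of the two sides. The fourth stands at a -25.2 kcal/mol reaction energy at ωB97M-V/def2-TZVP//B3LYP-D3(BJ)/def2-SVP in the gas phase, in electronic energy, between the separate, relaxed molecules of the two sides. The fifth comes out as a -24.1 kcal/mol reaction energy at ωB97X-D/6-311+G(d,p)//B3LYP-D3(BJ)/def2-SVP in the gas phase, in electronic energy, between the separate, relaxed molecules of the two sides.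

Back to the barrier, with each single point set against the geometry's own level, in the same order. For the first of them, from B3LYP-D3(BJ)/def2-SVP to B3LYP/6-31G(d)//B3LYP-D3(BJ)/def2-SVP the barrier, counted from the separated molecules, rises by 10.5 kcal/mol; both barriers are in electronic energy in the gas phase. For the second, from B3LYP-D3(BJ)/def2-SVP to M06-2X/6-31G(d)//B3LYP-D3(BJ)/def2-SVP the barrier, counted from the separated molecules, rises by 3.2 kcal/mol; both barriers are in electronic energy in the gas phase. For the third, from B3LYP-D3(BJ)/def2-SVP to M06-2X/def2-TZVP//B3LYP-D3(BJ)/def2-SVP the barrier, counted from the separated molecules, rises by 9.0 kcal/mol; both barriers are in electronic energy in the gas phase. For the fourth, from B3LYP-D3(BJ)/def2-SVP to ωB97M-V/def2-TZVP//B3LYP-D3(BJ)/def2-SVP the barrier, counted from the separated molecules, rises by 7.3 kcal/mol; both barriers are in electronic energy in the gas phase. For the fifth, from B3LYP-D3(BJ)/def2-SVP to ωB97X-D/6-311+G(d,p)//B3LYP-D3(BJ)/def2-SVP the barrier, counted from the separated molecules, rises by 6.8 kcal/mol; both barriers are in electronic energy in the gas phase.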